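Start with the drawing: `C/[CH:3]=[C:9](O)\[C:7](C)=[C:1](/C)O>>C[C@@H:3]1[C:9](O)=[C:7](C)[C@:1]1(C)O`. The open chain runs C3, C9, C7, C1. C3 carries a methyl group and a hydrogen. Its neighbour C9 carries a hydroxyl group. C7 carries a methyl group, and C1 at the other end carries a methyl group and a hydroxyl group. So each end of the chain has a methyl group on it, the two hydroxyl groups sit on C9 and C1, and C7 holds the third methyl group. As drawn, there is a double bond between C3 and C9, a second one between C7 and C1, and a single bond between C9 and C7.

On the right-hand side the two chain ends are joined, which gives a ring of four carbons with one double bond in it, between C9 and C7. C3 and C1 each end up with four single bonds. The methyl groups and hydroxyl groups stay on the carbons that held them. Read that way, C1-C3 forms, C9-C3 drops to a single bond, C9-C7 rises to a double bond, and C1-C7 drops to a single bond.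

Now to the calculation. What follows is electronic energy at B3LYP-D3(BJ)/def2-SVP in the gas phase wherever nothing else is named, with each barrier counted from the minimum at the reactant end of the path. For the bonds, the charges are IAO charges and the bond orders are of Wiberg's kind, in the IAO basis. The path runs in one stage.

The bond to watch along the path is C1-C3, the new link between the two chain ends. 25% into the stretch of the path in which the bonds change, the electronic energy at B3LYP-D3(BJ)/def2-SVP in the gas phase stands at 27.7 kcal/mol above the minimum at the reactant end of the path; C1-C3 is 2.63 Å long (bond order 0.15).

Where does the transition state lie? The transition state comes at 58% of the stretch of the path in which the bonds change, and judged by how far the bond changes have come, the transition state is central.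

At what point of the stretch has the new bond got to its midpoint? C1-C3 is half changed at 62% of the stretch of the path in which the bonds change.

Now look again at C1 and C3, at the transition state. 58% into the stretch of the path in which the bonds change, the electronic energy at B3LYP-D3(BJ)/def2-SVP in the gas phase stands at 37.8 kcal/mol above the minimum at the reactant end of the path; C1-C3 is 2.25 Å long (bond order 0.43). The point at 58% of that stretch is not the path's end: its energy stands 30.0 kcal/mol above the minimum at the product end of the path. The ring closure carries a 7.8 kcal/mol reaction energy in electronic energy between the minima at the two ends of the path at B3LYP-D3(BJ)/def2-SVP in the gas phase.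

How high is the barrier for the whole change? The climb comes out as a barrier in electronic energy above the minimum at the reactant end of the path at B3LYP-D3(BJ)/def2-SVP in the gas phase that comes to 37.8 kcal/mol. Beside it stands a barrier in electronic energy above the minimum at the reactant end of the path at ωB97M-V/def2-TZVP//B3LYP-D3(BJ)/def2-SVP in the gas phase that comes to 39.7 kcal/mol.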